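`CO[C:5](=O)[C@@:2]1(C)[CH:9]=[CH:4][C:7](c2cc(F)cc(F)c2)=[CH:1]1>>CO[C:5](=O)[C@H:1]1[C:2](C)=[CH:9][CH:4]=[C:7]1c1cc(F)cc(F)c1`

`COC(=O)C[C:7]1=[CH:1][C@:2](C)([C:5](=O)OC)[CH:9]=[CH:4]1>>COC(=O)C[C:7]1=[CH:4][CH:9]=[C:2](C)[C@H:1]1[C:5](=O)OC`

Read from left to right, both reactions drawn here are of one class: each is a [1,5]-sigmatropic shift of an acyl group around a cyclopentadiene ring.

The single change between the two structures is the group on C7. In the 3,5-difluorophenyl member, C7 is bonded to a carbon of a benzene ring that bears fluorine at its two meta positions. In the (methoxycarbonyl)methyl member, C7 is bonded to a methylene carbon that carries a methyl ester group. The rest of the two structures is identical. Each reactant is a cyclopentadiene whose ring runs C2, C9, C4, C7, C1 and back to C2, with double bonds at C4-C9 and C1-C7. C2 is the saturated ring atom; it holds a methyl group and a methyl ester group, attached through the carbonyl carbon C5. In both reactions the C5-C1 bond forms and the C5-C2 bond breaks, so the ester group passes from C2 to the neighbouring ring atom C1. Within the ring, C2-C9 rises to a double bond, C7-C4 rises to a double bond, C1-C7 drops to a single bond and C4-C9 drops to a single bond. The varied group stands on neither end of a bond that forms or breaks: C7 is directly next to C1, the atom that receives the ester group, and two ring bonds from C2 by way of C1. Each product is an isomer of its reactant, a cyclopentadiene with C1 as the saturated ring atom, bearing hydrogen and the ester group, with the methyl group on C2 and the varied group on C7.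

A barrier means, for both members, the height above the reactant at its lowest located minimum; each structure is the one optimised in the gas phase, with the solvent model added by a single-point calculation; two barriers that lie 1.0 kcal/mol or less apart count as too close to call; the barriers are given in electronic energy, all of them at B3LYP-D3(BJ)/def2-SVP.

For the 3,5-difluorophenyl member the barrier in the gas phase is 26.5 kcal/mol, for the (methoxycarbonyl)methyl member it is 25.4 kcal/mol; between the two lies a gap of 1.1 kcal/mol, the (methoxycarbonyl)methyl member being the lower.

The 3,5-difluorophenyl member's barrier stands at 26.1 kcal/mol and the (methoxycarbonyl)methyl member's at 26.1 kcal/mol in a conductor-like polarizable continuum model of toluene; to the tenth there is no gap: too close to call.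

The barriers move by -0.4 kcal/mol for the 3,5-difluorophenyl member and by +0.7 kcal/mol for the (methoxycarbonyl)methyl member between the gas phase and the conductor-like model of toluene; with its sign, as the (methoxycarbonyl)methyl member's barrier less the 3,5-difluorophenyl member's, the gap reads -1.1 kcal/mol and then 0.0 kcal/mol: a move of 1.1 kcal/mol.

Over 119 counted pairs, made of 98 reactions of this class, a single barrier moves by a median of 0.2 kcal/mol, the gap of a pair by a median of 0.1 kcal/mol, signs left aside; eight of ten gaps stay within 0.3 kcal/mol; 33 of the pairs have a gap that is called in the gas phase: in the conductor-like model of toluene the order is kept in 29 of these, turned round in none and too close to call in 4; this pair is among those counted.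

When a further pair of the class is taken up, the gap in the conductor-like model of toluene is usually found within 0.3 kcal/mol of the gap in the gas phase; against a gap's 0.1 kcal/mol, a barrier's own median move is 0.2 kcal/mol: twice as much or more; none of these numbers says how accurate the continuum model is.

For this pair the gap's move is 1.1 kcal/mol: beyond the 0.3 kcal/mol that covers eight cases of ten; the (methoxycarbonyl)methyl member has the lower barrier in the gas phase; in the conductor-like model of toluene the two are too close to call.

How often such an estimate holds was counted on some computed cases of the class; for further cases it may hold less often.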